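What can be said about the barrier of this addition before anything is computed for the molecule itself? The drawings come first. One partner is `O[CH:8]=[O:3]`, in which C8 is doubly bonded to O3 and also carries a hydroxyl group. The other partner is `N/[CH:4]=[CH:5]\O`, with an amino group on C4 and a hydroxyl group on C5, the two carbons joined by a double bond. The product `N[CH:4]1[C@H:8](O)[O:3][C@H:5]1O` is a ring of four atoms, C4, C8, O3 and C5. To reach it, C4-C8 forms and C5-O3 forms. C5-C4 drops to a single bond and C8-O3 drops to a single bond. The reacting atoms form a ring of four atoms at the transition state.

A reaction with this bookkeeping can be placed among relatives that have been treated already. By what are they one class, and over which reactions are its numbers counted?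

The class is defined by the bonds that form and change their bond order (C4-C8 and C5-O3 form, and C5-C4 and C8-O3 change their bond order), by two reactant molecules and by the RGD1 data set, computed anew at B3LYP-D3(BJ)/def2-SVP; nothing else is shared by rule. The numbers of the class are counted over 40 of the reactions of this class from the RGD1 data set that we have computed anew, each with a path of our own that joins its two ends.

Geometry is the natural place to begin. How far apart do the two pairs of atoms stand at the saddle points of the class? For the carbon-carbon contact the spread runs from a 10th-percentile C4-C8 length of 1.68 Å at the transition states of the class to a 90th-percentile C4-C8 length of 2.07 Å. For the carbon-oxygen contact the corresponding limits are a 10th-percentile C5-O3 length of 1.93 Å and a 90th-percentile C5-O3 length of 2.36 Å. What do these distributions say for the present pair of partners? For the carbon-carbon bond, the class card's estimate of 1.85 Å for C4-C8 at the transition state, made without this reaction, came out 0.11 Å too long. For the carbon-oxygen bond, the class card's estimate of 2.12 Å for C5-O3 at the transition state, made without this reaction, came out 0.06 Å too short. The optimised saddle point itself has C4-C8 at 1.74 Å and C5-O3 at 2.18 Å at the transition state. Distances of two different kinds of bond do not tell by themselves which has come further, and a word on bond orders is needed: the bond orders are of Wiberg's kind, in the IAO basis, at B3LYP-D3(BJ)/def2-SVP. By that measure, C4-C8 is further along than C5-O3 at the transition state. As for the place of the saddle point along the path, the transition state is central.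

Only now do the energies enter, and their convention has to be fixed: the level is ωB97M-V/def2-TZVP//B3LYP-D3(BJ)/def2-SVP in the gas phase and the energies are given in electronic energy, unless something else is named; a barrier is counted from the complex of the two partners. The anchor is a median barrier of the class of 58.0 kcal/mol in electronic energy above the complex of the two partners. How does such a number serve for the reaction at hand? In this case, the class card's estimate of 58.7 kcal/mol for the barrier in electronic energy above the complex of the two partners at ωB97M-V/def2-TZVP//B3LYP-D3(BJ)/def2-SVP in the gas phase, made without this reaction, came out 3.0 kcal/mol too high. How reliable is this way of estimating across the reactions counted? The test by omission yields a mean absolute error of 12.3 kcal/mol for the card's own estimate of the barrier in electronic energy (the median of the other members), each member left out in turn. In the same test, for 5% of the members the left-out estimate lies within two kcal/mol of the calculated barrier. What remains is the case's own result. Between reactant complex and four-membered product the calculation finds a reaction energy of 7.4 kcal/mol in electronic energy between the minima at the two ends of the path at ωB97M-V/def2-TZVP//B3LYP-D3(BJ)/def2-SVP in the gas phase. The climb to the saddle point comes out as a barrier of 55.7 kcal/mol in electronic energy above the complex of the two partners at ωB97M-V/def2-TZVP//B3LYP-D3(BJ)/def2-SVP in the gas phase.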